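`FC(F)(F)[C:4]1=[CH:9][C@@H:1](C2CC2)[O:3]1>>FC(F)(F)[C:4](/[CH:9]=[CH:1]/C1CC1)=[O:3]`

`N#Cc1ccc([C@H:1]2[CH:9]=[C:4](C(F)(F)F)[O:3]2)cc1>>N#Cc1ccc(/[CH:1]=[CH:9]/[C:4](C(F)(F)F)=[O:3])cc1`

The two reactions drawn here belong to one class: read from left to right, each is a four-electron ring opening of a 2H-oxete.

What stays the same in both reactions is the core of the starting material: a four-membered ring of one oxygen and three carbons, with one carbon-carbon double bond inside it. Going round the ring, O3 is bonded to C4, C4 is double-bonded to C9, C9 is bonded to C1, and C1 closes back onto O3. C4 carries the trifluoromethyl group, C9 carries one hydrogen, and C1 carries one hydrogen and one other group, which makes C1 a stereocentre.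

On opening, one bond breaks, O3-C1, and no new connection between atoms is made. O3-C4 rises to a double bond, C9-C1 rises to a double bond, and C4-C9 drops to a single bond.

The one group that is changed stands on C1, directly on an atom that loses a bond. In the cyclopropyl member it is a three-membered carbon ring. In the 4-cyanophenyl member it is a benzene ring with a cyano group at the position opposite the point of attachment.

Each product is an open-chain trifluoromethyl ketone, with O3 as the carbonyl oxygen and C4 as the carbonyl carbon. C1 is now an alkene carbon, the stereocentre is gone, and the C9-C1 double bond is drawn trans.

For either member a barrier is the height above the reactant at its lowest located minimum; gaps of 1.0 kcal/mol or less are left uncalled; the geometries come from B3LYP-D3(BJ)/def2-SVP for both levels; the kind of energy and the medium stay the same throughout: electronic energy, in the gas phase.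

The cyclopropyl member's barrier stands at 22.4 kcal/mol and the 4-cyanophenyl member's at 23.5 kcal/mol at M06-2X/def2-TZVP; between the two lies a gap of 1.1 kcal/mol, the cyclopropyl member being the lower.

The cyclopropyl member comes to a barrier of 20.4 kcal/mol at ωB97M-V/def2-TZVP, the 4-cyanophenyl member to one of 21.2 kcal/mol; at 0.8 kcal/mol apart the two are too close to call.

Between M06-2X/def2-TZVP and ωB97M-V/def2-TZVP the two barriers move by -2.0 kcal/mol (the cyclopropyl member) and -2.3 kcal/mol (the 4-cyanophenyl member); with its sign, as the 4-cyanophenyl member's barrier less the cyclopropyl member's, the gap reads +1.1 kcal/mol and then +0.8 kcal/mol: a move of 0.3 kcal/mol.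

For the 368 pairs counted in this class, which 264 reactions make up, the same change of level moves a barrier by 2.6 kcal/mol in the median and a pair's gap by 0.2 kcal/mol, sizes without sign; eight of ten gaps move by 0.4 kcal/mol or less; where the gap is called at M06-2X/def2-TZVP, in 296 pairs, the order holds at ωB97M-V/def2-TZVP in 288, turns in none and is too close to call in 8; this pair is among those counted.

If a further pair of this class is in question, the estimate of the gap at ωB97M-V/def2-TZVP is the gap at M06-2X/def2-TZVP, to within 0.4 kcal/mol in eight cases of ten; the barriers themselves move at least twice as far: 2.6 kcal/mol in the median against 0.2 kcal/mol; these numbers leave aside how near either level comes to the truth.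

This pair's gap moves by 0.3 kcal/mol, within the 0.4 kcal/mol that eight of ten keep; the cyclopropyl member has the lower barrier at M06-2X/def2-TZVP; at ωB97M-V/def2-TZVP the two are too close to call.

How often such an estimate holds was counted on some computed cases of the class; for further cases it may hold less often.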